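`COc1ccc([C:8](=O)[O:1]/[C:7](C)=[N:4]/C)cc1>>COc1ccc([C:8](=O)[N:4](C)[C:7](C)=[O:1])cc1`

`C/[N:4]=[C:7](\C)[O:1][C:8](=O)c1ccc([N+](=O)[O-])cc1>>C[N:4]([C:7](C)=[O:1])[C:8](=O)c1ccc([N+](=O)[O-])cc1`

Each of the two reactions drawn here, read from left to right, is a Mumm rearrangement.

Swap one group and the first drawing becomes the second: the 4-methoxyphenyl member carries a 4-methoxyphenyl group on C8, and the 4-nitrophenyl member carries a 4-nitrophenyl group there. Everything else in the two drawings is the same. Each starting material is an imidate whose oxygen carries an aroyl group. Walking along the chain, C7 bears a methyl group, is double-bonded to N4 and is single-bonded to O1. N4 bears a methyl group of its own. O1 links C7 to C8, the carbonyl carbon of the aroyl group, and C8 is bonded directly to the benzene ring.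

The bond work is the same in both members. N4-C8 forms and O1-C8 breaks, which hands the aroyl group from oxygen to nitrogen. C7-O1 rises to a double bond and C7-N4 drops to a single bond, so C7 ends up as the carbonyl carbon of an acetyl group.

The changed group sits right on C8, an atom that takes on one bond and gives up another. Within that group, the methoxy or nitro substituent stands on the ring carbon opposite the one bonded to C8, and it is bonded to none of the labelled atoms.

Both products are imides: N4 carries its methyl group, the acetyl group built on C7, and the aroyl group through C8, with the substituted ring still in place.

Gaps of 1.0 kcal/mol or less are left uncalled; every barrier below is an electronic energy in the gas phase; each structure is the one optimised at B3LYP-D3(BJ)/def2-SVP, whatever the level of its energy; both members' barriers are counted from the reactant at its lowest located minimum.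

For the 4-methoxyphenyl member the barrier at B3LYP-D3(BJ)/def2-SVP is 21.9 kcal/mol, for the 4-nitrophenyl member it is 20.3 kcal/mol: the 4-nitrophenyl member has the lower barrier, by 1.6 kcal/mol.

The 4-methoxyphenyl member comes to a barrier of 23.0 kcal/mol at ωB97M-V/def2-TZVP, the 4-nitrophenyl member to one of 21.0 kcal/mol; the gap is 2.0 kcal/mol, and the lower barrier is the 4-nitrophenyl member's.

The change from B3LYP-D3(BJ)/def2-SVP to ωB97M-V/def2-TZVP moves the 4-methoxyphenyl member's barrier by +1.1 kcal/mol and the 4-nitrophenyl member's by +0.7 kcal/mol; the gap, the 4-nitrophenyl member's barrier less the 4-methoxyphenyl member's, goes from -1.6 kcal/mol to -2.0 kcal/mol: a move of 0.4 kcal/mol.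

With 136 pairs of 109 reactions of this class counted, a single barrier moves by a median of 1.9 kcal/mol, the gap of a pair by a median of 0.5 kcal/mol, signs left aside; eight of ten gaps stay within 0.9 kcal/mol; of the 70 pairs whose gap is called at B3LYP-D3(BJ)/def2-SVP, the order at ωB97M-V/def2-TZVP is the same in 63, the reverse in none and too close to call in 7; this pair is one of those counted.

When a further pair of the class is taken up, the gap at B3LYP-D3(BJ)/def2-SVP stands for the gap at ωB97M-V/def2-TZVP, give or take 0.9 kcal/mol in eight cases of ten; the barriers themselves move at least twice as far: 1.9 kcal/mol in the median against 0.5 kcal/mol; none of these numbers says how accurate either level is.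

With 0.4 kcal/mol, the move of this pair's gap lies within the allowance of 0.9 kcal/mol; the 4-nitrophenyl member has the lower barrier at B3LYP-D3(BJ)/def2-SVP and at ωB97M-V/def2-TZVP alike: the order holds.

How often such an estimate holds was counted on some computed cases of the class; for further cases it may hold less often.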